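What could the forecaster see, and what stayed hidden? It could see the drawn structures, `CC(C)[C@H:7]1[O:1][C@H:2]1C` on one side and `C[C-]=[O+]CC(C)C` on the other, and it had been told which bonds change. It saw no energy, no length and no frequency.

The drawing itself says this. The reactant is a three-membered ring of O1, C2 and C7. C2 carries a methyl group and H2, and C7 carries the isopropyl group. C7-C2 breaks, C2-H2 breaks and C7-H2 forms, while O1 keeps both carbon neighbours. In the product C2 is bonded only to its methyl group and to O1.

How high would the climb be? The forecaster reasoned that the reverse step, in which the two-coordinate carbon inserts into C7-H2, should be easy. It reasoned that the forward barrier should therefore sit only slightly above the cost of reaching the product, and that this cost should be great because a carbon-carbon bond is given up. Where would the transition state lie? The forecaster expected it to look like the product. It expected H2 to be close to C7 already, and it expected H2 to be held by C2 only at a stretched distance.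

What has to be known first is the geometry of the saddle point. The calculation starts from C2-H2 at 1.10 Å at the reactant end of the path and C7-C2 at 1.47 Å. At the saddle point it gives lengths of 1.25 Å for C7-H2 and 1.41 Å for C2-H2 and 1.86 Å for C7-C2 at the transition state. The three reacting atoms C2, H2 and C7 form a ring there, and the calculation finds a single imaginary frequency of 752i cm-1. Which stretch carries that motion? In the calculated mode, of the stretching of the three forming and breaking bonds in the imaginary mode, C2-H2 makes up 64%.

How far have the bonds changed at that point? A convention is needed for this: the bond orders are of Wiberg's kind, in the IAO basis and the charges are IAO charges, at B3LYP-D3(BJ)/def2-SVP. On that scale the calculation finds that the three forming and breaking bonds have made 58% of their change in bond order on average at the transition state. For the two bonds to hydrogen, at the transition state, C2-H2 and C7-H2 are about equally far along. The calculation also gives a synchronicity of 0.97 at the transition state, and along the path the bonds change in one stage.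

Now the energy, which again needs its convention: what follows is electronic energy at ωB97M-V/def2-TZVP on geometries from B3LYP-D3(BJ)/def2-SVP in the gas phase wherever nothing else is named, with each barrier counted from the minimum at the reactant end of the path. How does the height depend on the method? According to the calculation, the same saddle point gives a barrier in electronic energy above the minimum at the reactant end of the path in the gas phase of 79.2 kcal/mol at B3LYP-D3(BJ)/def2-SVP, 79.4 kcal/mol at M06-2X/def2-TZVP and 77.9 kcal/mol at ωB97M-V/def2-TZVP. The other end of the path is reached with a reaction energy of 36.7 kcal/mol in electronic energy between the minima at the two ends of the path at ωB97M-V/def2-TZVP//B3LYP-D3(BJ)/def2-SVP in the gas phase, as the calculation has it. At this level the barrier lies further above the reaction energy than the forecaster guessed, so the reverse insertion is harder than forecast.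

The guesses can now be taken one at a time. On the height: the blind forecast of 72.0 kcal/mol for the barrier in electronic energy above the minimum at the reactant end of the path at ωB97M-V/def2-TZVP//B3LYP-D3(BJ)/def2-SVP in the gas phase came out 5.9 kcal/mol too low. On the place of the saddle point along the path: the blind forecast that the transition state would be late does not hold: the transition state is central. On the forming bond: the blind forecast of 1.25 Å for C7-H2 at the transition state came out exactly right, which counts as a hit. On the breaking bond to hydrogen: the forecast of 1.45 Å for C2-H2 came out 0.04 Å too long, which counts as a hit.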